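`COc1cccc([C:2](=[O:10])[CH:9]=[C:3]=[O:8])c1.FC(F)(F)[CH:6]=[O:1]`

Notes to self on what "the barrier" means for this step. Start with what is drawn. C2 carries the methoxyphenyl ring and the carbonyl oxygen O10. Its neighbour C9 bears one hydrogen and is double-bonded to the ketene carbon C3, which holds O8. On the other partner, C6 carries the trifluoromethyl group and one hydrogen, and it is double-bonded to O1.

The reaction as drawn: `COc1cccc([C:2](=[O:10])[CH:9]=[C:3]=[O:8])c1.FC(F)(F)[CH:6]=[O:1]>>COc1cccc([C:2]2=[CH:9][C:3](=[O:8])[O:1][C@H:6](C(F)(F)F)[O:10]2)c1`

As drawn, from left to right, this step is a [4+2] cycloaddition of an alpha-oxoketene with a carbonyl compound to a 1,3-dioxin-4-one.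

Two bonds form: O10-C6 and C3-O1. C2-C9 rises to a double bond, while O10-C2, C9-C3 and C6-O1 each drop to a single bond. The product has a six-membered ring.

What would one expect from these structures alone? The forecaster reasoned that C3 is strongly electrophilic. It mistook O1 for a good nucleophile toward C3, though the trifluoromethyl group makes that oxygen a poor one. It thought the trifluoromethyl group would make C6 very electrophilic. It thought the methoxyphenyl group would raise the nucleophilicity of O10. The forecaster reasoned that alpha-oxoketenes add carbonyl partners readily. It expected the barrier to lie below that of an ordinary aldehyde.

The forecaster reasoned that two sigma bonds would replace two pi bonds. It expected the ketene pi bond and the destabilised aldehyde carbonyl to give up much energy. It thought the lost conjugation in the ketene would offset part of this. The forecaster judged that the step would be clearly exothermic.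

First the convention: barriers are counted from the separated molecules; unless something else is named they are given in electronic energy, in the gas phase, at ωB97M-V/def2-TZVP//B3LYP-D3(BJ)/def2-SVP. The calculation finds a 2.5 kcal/mol barrier in electronic energy above the separated molecules at ωB97M-V/def2-TZVP//B3LYP-D3(BJ)/def2-SVP in the gas phase. The blind forecast of 9.0 kcal/mol for the barrier in electronic energy above the separated molecules at ωB97M-V/def2-TZVP//B3LYP-D3(BJ)/def2-SVP in the gas phase lies 6.5 kcal/mol over the calculated value.

Now the kind of energy. Zero-point energy is the vibrational energy a molecule keeps even in its lowest vibrational state. With that term included, the step has a 4.1 kcal/mol barrier in electronic energy with zero-point energy above the separated molecules at ωB97M-V/def2-TZVP//B3LYP-D3(BJ)/def2-SVP in the gas phase. Enthalpy brings a 3.5 kcal/mol barrier in enthalpy above the separated molecules at ωB97M-V/def2-TZVP//B3LYP-D3(BJ)/def2-SVP in the gas phase. Free energy opens with a 17.0 kcal/mol barrier in free energy (harmonic, 1 atm) above the separated molecules at ωB97M-V/def2-TZVP//B3LYP-D3(BJ)/def2-SVP in the gas phase. The treatment of the low modes brings an 18.2 kcal/mol barrier in free energy (low modes after Grimme, 1 atm) above the separated molecules at ωB97M-V/def2-TZVP//B3LYP-D3(BJ)/def2-SVP in the gas phase. Changing the standard state yields a 15.1 kcal/mol barrier in free energy (harmonic, 1 M) above the separated molecules at ωB97M-V/def2-TZVP//B3LYP-D3(BJ)/def2-SVP in the gas phase. The same change with the Grimme treatment yields a 16.3 kcal/mol barrier in free energy (low modes after Grimme, 1 M) above the separated molecules at ωB97M-V/def2-TZVP//B3LYP-D3(BJ)/def2-SVP in the gas phase.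

Next, the starting point of the count. Up to here the zero was the separated molecules. A second zero gives the step a 10.1 kcal/mol barrier in electronic energy above the complex of the two partners at ωB97M-V/def2-TZVP//B3LYP-D3(BJ)/def2-SVP in the gas phase. The free-energy count from that zero comes to an 11.6 kcal/mol barrier in free energy (low modes after Grimme, 1 atm) above the complex of the two partners at ωB97M-V/def2-TZVP//B3LYP-D3(BJ)/def2-SVP in the gas phase. The distance between the two zeros needs a note of its own. Counted from the complex of the two partners the barrier in electronic energy at B3LYP-D3(BJ)/def2-SVP in the gas phase is 10.8 kcal/mol higher than counted from the separated molecules. The depth of the complex is no sharp number here: in a double-zeta basis close partners borrow each other's basis functions, and that lowers both the complex and the transition state by a few kcal/mol against the separated molecules.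

Now, where the step leads. The path ends with a -26.5 kcal/mol reaction energy in electronic energy between the minima at the two ends of the path at ωB97M-V/def2-TZVP//B3LYP-D3(BJ)/def2-SVP in the gas phase. The geometry level has a -25.6 kcal/mol reaction energy in electronic energy between the minima at the two ends of the path at B3LYP-D3(BJ)/def2-SVP in the gas phase. The two sides show a -34.1 kcal/mol reaction energy in electronic energy between the separate, relaxed molecules of the two sides at ωB97M-V/def2-TZVP//B3LYP-D3(BJ)/def2-SVP in the gas phase. The blind forecast of -28.0 kcal/mol for the reaction energy in electronic energy between the separate, relaxed molecules of the two sides at ωB97M-V/def2-TZVP//B3LYP-D3(BJ)/def2-SVP in the gas phase lies 6.1 kcal/mol over the calculated value.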